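Question: for the addition of `CCC(C)=[N+]=[N-]` to `C#CCOC`, how high is the barrier, and on what does the quoted number depend?

Start from the structures as drawn. In `CC[C:2](C)=[N+:9]=[N-:6]`, C2 carries an ethyl and a methyl group and is joined to N9, which bears the formal positive charge; N6 at the end bears the negative one. In `COC[C:1]#[CH:4]`, C1 carries the methoxymethyl group and C4 carries a hydrogen. The product `CC[C@@:2]1(C)[N:9]=[N:6][C:1](COC)=[CH:4]1` is a ring of five atoms. To reach it, C2-C4 forms and N6-C1 forms, C4-C1 drops to a double bond, and C2-N9 drops to a single bond.

From these structures the forecaster reasoned that the two alkyl groups on C2 make that carbon a stronger nucleophile, but it thought that their bulk at the new bond would cancel part of the gain. The methoxymethyl group was expected to help the addition slightly. The forecaster argued that bending the linear alkyne should cost energy, so that the barrier would be of middling height. For the reaction energy, the forecaster reasoned that pi bonds are traded for two sigma bonds, so the step should release much energy. It thought that the saturated C2 would keep that release from being extreme.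

A convention comes before any energy: unless something else is named, an energy here is an electronic energy at ωB97M-V/def2-TZVP on geometries from B3LYP-D3(BJ)/def2-SVP in the gas phase, and a barrier is counted from the separated molecules. For the height of the saddle point across the levels, the barrier in electronic energy above the separated molecules in the gas phase, always with the saddle point and the minima on both sides as optimised at B3LYP-D3(BJ)/def2-SVP, comes to 6.3 kcal/mol at B3LYP-D3(BJ)/def2-SVP, 4.9 kcal/mol at B3LYP-D3(BJ)/6-31G(d), 8.5 kcal/mol at B3LYP-D3(BJ)/def2-TZVP, 9.1 kcal/mol at ωB97X-D/def2-SVP and 9.3 kcal/mol at ωB97M-V/def2-TZVP. On the barrier: the blind forecast of 14.0 kcal/mol for the barrier in electronic energy above the separated molecules at ωB97M-V/def2-TZVP//B3LYP-D3(BJ)/def2-SVP in the gas phase came out 4.7 kcal/mol too high.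

The same geometries can be set against their own level one by one. With the other small basis, set against B3LYP-D3(BJ)/def2-SVP, B3LYP-D3(BJ)/6-31G(d)//B3LYP-D3(BJ)/def2-SVP lowers the barrier, counted from the separated molecules, by 1.4 kcal/mol, both in electronic energy in the gas phase. With the triple-zeta basis, set against B3LYP-D3(BJ)/def2-SVP, B3LYP-D3(BJ)/def2-TZVP//B3LYP-D3(BJ)/def2-SVP raises the barrier, counted from the separated molecules, by 2.3 kcal/mol, both in electronic energy in the gas phase. With the other functional, set against B3LYP-D3(BJ)/def2-SVP, ωB97X-D/def2-SVP//B3LYP-D3(BJ)/def2-SVP raises the barrier, counted from the separated molecules, by 2.9 kcal/mol, both in electronic energy in the gas phase.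

Next the product side, where the calculation finds a reaction energy in electronic energy between the separate, relaxed molecules of the two sides at ωB97M-V/def2-TZVP//B3LYP-D3(BJ)/def2-SVP in the gas phase that comes to -62.0 kcal/mol. The blind forecast of -46.0 kcal/mol for the reaction energy in electronic energy between the separate, relaxed molecules of the two sides at ωB97M-V/def2-TZVP//B3LYP-D3(BJ)/def2-SVP in the gas phase came out 16.0 kcal/mol too high.

The medium comes at the end. For acetonitrile, going from the gas phase to a conductor-like polarizable continuum model of acetonitrile at B3LYP-D3(BJ)/def2-SVP, in electronic energy, raises the barrier, counted from the separated molecules, by 1.2 kcal/mol, while going from the gas phase to the SMD (solvation model based on density) continuum model of acetonitrile at B3LYP-D3(BJ)/def2-SVP, in electronic energy, moves the barrier, counted from the separated molecules, by 0.7 kcal/mol, which counts as about the same. For toluene, going from the gas phase to a conductor-like polarizable continuum model of toluene at B3LYP-D3(BJ)/def2-SVP, in electronic energy, moves the barrier, counted from the separated molecules, by 0.7 kcal/mol, which counts as about the same, and going from the gas phase to the SMD (solvation model based on density) continuum model of toluene at B3LYP-D3(BJ)/def2-SVP, in electronic energy, moves the barrier, counted from the separated molecules, by 0.5 kcal/mol, which counts as about the same.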